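`CC[C:8]#[N+:2][N-:7]C.C[C:4]#[CH:1]`

What happens at the atoms of this step, and how far does its barrier carry over to a further step of its class?

Begin with the groups on the reacting atoms: an ethyl group sits on C8, a methyl group on N7, another methyl group on C4, and a hydrogen on C1, as the drawing has them: `CC[C:8]#[N+:2][N-:7]C.C[C:4]#[CH:1]>>CC[c:8]1[n:2][n:7](C)[c:4](C)[cH:1]1`. The step drawn here, read from left to right, is a 1,3-dipolar cycloaddition of a nitrile imine to an alkyne. In `CC[C:8]#[N+:2][N-:7]C`, C8 is triply bonded to N2, which carries the formal positive charge, and N2 is joined to N7, which carries the formal negative charge. In `[CH:1]#[C:4]C`, the triple bond joins C1, the terminal carbon, to C4. Two new bonds form, C8-C1 and N7-C4. The product `CC[c:8]1[cH:1][c:4](C)[n:7](C)[n:2]1` is a ring of five atoms running C8, N2, N7, C4, C1, in which neither formal charge remains and C8-N2 and C1-C4 are triple bonds no longer.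

The structures are the gas-phase ones throughout, and a solvent model is laid on them in single-point calculations; each barrier stands above the separated molecules; the barriers told here are electronic energies, all at B3LYP-D3(BJ)/def2-SVP. This step has a barrier of 4.9 kcal/mol in the gas phase and one of 6.1 kcal/mol in a conductor-like polarizable continuum model of toluene, a shift of +1.2 kcal/mol with the change of medium. Taking the 341 counted steps of the class together, the shift of the barrier has +1.2 kcal/mol as its median and +0.8 kcal/mol to +1.7 kcal/mol as the span of eight in ten; this step is one of the counted; it lies within that span. Turning to a further step of this class, add 1.2 kcal/mol to the value in the gas phase, and the result estimates that step's barrier in the conductor-like model of toluene; the margin on that is 0.5 kcal/mol (so far does the span reach from its median); what the margin covers is the shift's spread among the counted steps, not a model's error. For the step at hand, 4.9 kcal/mol plus 1.2 kcal/mol gives 6.1 kcal/mol, the very value computed in the conductor-like model of toluene, to the tenth; had nothing been added, 1.2 kcal/mol would lie between the two.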